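`O=[S:5]1(=O)[CH2:8][CH:2]=[CH:7][CH:3]=[C:9](c2ccccn2)[CH2:10]1`

A: Start at the sulfur. S5 carries two oxygens and sits in a seven-membered ring between two methylene carbons, C8 and C10. C10 is bonded to C9, and C9 bears a pyridine ring, attached through the carbon next to the ring nitrogen. C8 is bonded to C2, which bears one hydrogen. The ring also holds two double bonds, C2-C7 and C3-C9, joined through the single bond C7-C3.

B: So the two carbons on S5 differ in their neighbours. Show me the step as drawn.

A: Here it is: `O=[S:5]1(=O)[CH2:8][CH:2]=[CH:7][CH:3]=[C:9](c2ccccn2)[CH2:10]1>>O=[S:5]=O.c1ccc([C:9](/[CH:3]=[CH:7]\[CH:2]=[CH2:8])=[CH2:10])nc1`. As drawn, from left to right, this step is a cheletropic loss of sulfur dioxide from a 2,7-dihydrothiepine 1,1-dioxide to a hexa-1,3,5-triene whose middle double bond is cis along the chain.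

B: Name the bonds that change.

A: Two bonds break, C8-S5 and C10-S5, and S5 leaves with its two oxygens. In the chain that remains, C8-C2 rises to a double bond, C7-C3 rises to a double bond and C9-C10 rises to a double bond, while C2-C7 drops to a single bond and C3-C9 drops to a single bond. The pyridine ring stays on C9.

B: Then S5 has two bonds to lose, and the path has to tell us about both. On what footing do the numbers stand?

A: The level is B3LYP-D3(BJ)/def2-SVP in the gas phase and the energies are given in electronic energy, unless something else is named; a barrier is counted from the minimum at the reactant end of the path. The bond orders are of Wiberg's kind, in the IAO basis.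

B: Do C8-S5 and C10-S5 change together, or one after the other?

A: Along the path C8-S5 changes before C10-S5. C8-S5 is half changed at 35% of the stretch of the path in which the bonds change, and C10-S5 is half changed at 56% of that stretch.

B: Take S5 and its two carbons, C8 and C10.

A: At 49% of the stretch of the path in which the bonds change the electronic energy at B3LYP-D3(BJ)/def2-SVP in the gas phase is 19.6 kcal/mol above the minimum at the reactant end of the path, with C8-S5 at 2.52 Å (bond order 0.22), C10-S5 at 2.09 Å (0.48).

B: Where does the transition state lie?

A: The transition state lies at 56% of the stretch of the path in which the bonds change.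

B: How far have the bond changes come there?

A: Judged by how far the bond changes have come at the transition state, 64% on average (under 40% early, over 60% late), the transition state is late; the per cent of the stretch says where it lies on the way, which is another measure. The path runs in one stage.

B: How high is that top?

A: The calculation finds a barrier of 20.0 kcal/mol in electronic energy above the minimum at the reactant end of the path at B3LYP-D3(BJ)/def2-SVP in the gas phase. Next to it stands a barrier of 36.9 kcal/mol in electronic energy above the minimum at the reactant end of the path at ωB97M-V/def2-TZVP//B3LYP-D3(BJ)/def2-SVP in the gas phase.

B: Now C10-S5 again, and C8-S5 with it.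

A: At 99% of the stretch of the path in which the bonds change the electronic energy at B3LYP-D3(BJ)/def2-SVP in the gas phase is 15.9 kcal/mol above the minimum at the reactant end of the path, with C8-S5 at 2.96 Å (bond order 0.03), C10-S5 at 2.63 Å (0.12). The point at 99% of that stretch is not the path's end: its energy stands 2.0 kcal/mol above the minimum at the product end of the path. The calculation gives a 13.9 kcal/mol reaction energy in electronic energy between the minima at the two ends of the path at B3LYP-D3(BJ)/def2-SVP in the gas phase. This step's reaction energy is better taken from ωB97M-V/def2-TZVP, which on the same geometries gives +24.7 kcal/mol.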